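`CC(=O)[C:7]#[N+:5][O-:9].CN(C)/[CH:4]=[CH:8]/C#N`

Five atoms make up the ring in which the bonds change: C7, N5 and O9 from one molecule, C4 and C8 from the other.

The three-atom unit comes from `CC(=O)[C:7]#[N+:5][O-:9]`. Reading along the chain, there is an acetyl group, then C7, then N5, then O9. The carbonyl carbon of the acetyl group is bonded directly to C7, and C7 carries no other substituent. N5 has a formal positive charge and O9 a formal negative charge, and O9 is the end of the chain.

The two-atom unit comes from `CN(C)/[CH:4]=[CH:8]/C#N`, a small alkene with C4 double-bonded to C8. C4 carries a dimethylamino group and one hydrogen. C8 carries a cyano group and one hydrogen. As drawn, these two groups stand on opposite sides of the double bond.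

Two new bonds join the molecules: C7-C8 forms between the acetyl-bearing carbon and the cyano-bearing carbon, and O9-C4 forms between the end oxygen and the amino-bearing carbon. In the same step, C7-N5 drops to a double bond and C8-C4 drops to a single bond. No atom leaves.

The product, `CC(=O)[C:7]1=[N:5][O:9][C@@H:4](N(C)C)[C@@H:8]1C#N`, has a five-membered ring of three carbons, one nitrogen and one oxygen. Going round it, the order is C7, N5, O9, C4, C8 and back to C7. The acetyl group stays on C7, which is now a ring carbon. The cyano group stays on C8, which sits between C7 and C4 and keeps its hydrogen. The dimethylamino group stays on C4, which now holds the ring oxygen as well as the amine nitrogen. C4 and C8 are drawn as stereocentres, and neither N5 nor O9 has a formal charge any more.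

For this reaction's class there is a card, counted over 33 reactions that we computed ourselves; as drawn, each is a 1,3-dipolar cycloaddition of a nitrile oxide to an alkene, and each has a path that joins its two ends; all of them pair a nitrile oxide with an (E)-1,2-disubstituted alkene, and vary in the group on the nitrile oxide's carbon and in the (E) group on the beta carbon of the unsaturated nitrile. At ωB97M-V/def2-TZVP//B3LYP-D3(BJ)/def2-SVP in the gas phase, all energies are electronic; a barrier counts from the separated molecules. Eight of ten barriers of the card lie between 10.8 kcal/mol and 21.3 kcal/mol; the median is 14.0 kcal/mol. As an estimate for a member left out, the median of the others has a mean absolute error of 4.5 kcal/mol; for 9% of the members it lies within two kcal/mol. Left out in its turn, this reaction is given 15.1 kcal/mol. Computed for this reaction itself, the barrier is 6.4 kcal/mol. Among the card's barriers this one lies under the lower end of the span that holds eight of ten. At 8.7 kcal/mol too high, the estimate's miss is larger than the card's mean error of 4.5 kcal/mol. At the saddle point, for C7-C8 the card's middle eight tenths run from 2.04 Å to 2.20 Å, the card's estimate is 2.13 Å, the calculated length 2.18 Å; for O9-C4 the card's middle eight tenths run from 2.25 Å to 2.45 Å, the card's estimate is 2.31 Å, the calculated length 2.78 Å. By how far its bonds have changed, this is an early transition state.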